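What barrier does the step `CCO[C:7](=[CH2:1])[CH2:3][Se@:4](C)=[O:8]>>CCO[C:7]([CH2:1][O:8][Se:4]C)=[CH2:3]` have, and what does its transition state look like?

The forecaster could see the structures, the bonds that change, the level and the medium; it could see no number from the calculation. The answer begins with the same drawing. In the reactant `[CH2:1]=[C:7]([CH2:3][Se@:4](C)=[O:8])OCC`, Se4 carries a methyl group and the oxygen O8 and is joined to C3. C3 is joined to C7, and C7 bears an ethoxy group and a double bond to the terminal carbon C1. In the product `[CH2:3]=[C:7]([CH2:1][O:8][Se:4]C)OCC`, O8 stands between Se4 and C1, and C3 has become the methylene end of a new double bond. So C1-O8 forms and C3-Se4 breaks. C7-C3 rises to a double bond, C1-C7 drops to a single bond, and Se4-O8 drops to a single bond. The reacting atoms O8, Se4, C3, C7 and C1 form a ring of five atoms at the transition state. The step drawn here, read from left to right, is a [2,3]-sigmatropic rearrangement of an allylic sulfoxide or selenoxide (the Mislow-Evans type).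

The forecaster reasoned that the carbon-selenium bond would be long and weak. It expected the selenium-oxygen bond to be highly polarised. It reasoned that a selenoxide should therefore rearrange readily. The forecaster thought that the ethoxy group on C7 would raise the electron density at C1. It reasoned that this should ease the approach of O8 (a mistake, as O8 is nucleophilic and favours an electron-poor carbon) and should help to carry the partial positive charge at Se4 and along the allyl unit. The methyl group on selenium was thought to play no part. The forecaster concluded that this ethoxy group would trim the barrier of a plain allyl selenoxide. For the geometry the forecaster reasoned from normal single-bond lengths. It expected C3-Se4 to stretch by a fixed share of its normal length. It expected C1-O8 to be a partly formed bond of the kind found in such a pericyclic ring. The forecaster judged that bond making and bond breaking would have come equally far, so it expected a central transition state.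

Now the calculation, starting with the height of the climb. Unless something else is named, an energy here is an electronic energy at ωB97M-V/def2-TZVP on geometries from B3LYP-D3(BJ)/def2-SVP in the gas phase, and a barrier is counted from the reactant at its lowest located minimum. On the geometries optimised at B3LYP-D3(BJ)/def2-SVP, the saddle point's and those of the minima on both sides, the barrier in electronic energy above the reactant at its lowest located minimum in the gas phase comes to 13.6 kcal/mol at B3LYP-D3(BJ)/def2-SVP, 13.4 kcal/mol at B3LYP-D3(BJ)/6-31G(d), 20.0 kcal/mol at M06-2X/6-31G(d), 23.9 kcal/mol at ωB97X-D/def2-TZVP and 23.3 kcal/mol at ωB97M-V/def2-TZVP. The blind forecast of 13.0 kcal/mol for the barrier in electronic energy above the reactant at its lowest located minimum at ωB97M-V/def2-TZVP//B3LYP-D3(BJ)/def2-SVP in the gas phase was 10.3 kcal/mol too low.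

The surrounding medium is the next question. Going from the gas phase to the SMD (solvation model based on density) continuum model of toluene at B3LYP-D3(BJ)/def2-SVP, in electronic energy, raises the barrier, counted from the reactant at its lowest located minimum, by 1.1 kcal/mol. Going from the gas phase to the SMD (solvation model based on density) continuum model of acetonitrile at B3LYP-D3(BJ)/def2-SVP, in electronic energy, raises the barrier, counted from the reactant at its lowest located minimum, by 2.6 kcal/mol. For the whole step, the calculation gives a -14.8 kcal/mol reaction energy in electronic energy between the separate, relaxed molecules of the two sides at ωB97M-V/def2-TZVP//B3LYP-D3(BJ)/def2-SVP in the gas phase. The path has a single stage.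

The geometry of the saddle point comes next. The breaking bond begins with a C3-Se4 distance of 2.04 Å at the reactant end of the path. Next comes a C3-Se4 distance of 2.60 Å at the transition state. The forecast of 2.45 Å for C3-Se4 was 0.15 Å too short, which counts as a hit. For the forming bond, the optimised structure has a C1-O8 distance of 2.11 Å. The forecast of 2.05 Å for C1-O8 was 0.06 Å too short, which counts as a hit.

How far have the bonds come? Bond orders are Wiberg bond orders in the IAO basis and charges are IAO charges, at B3LYP-D3(BJ)/def2-SVP. The forming and the breaking bond show a C1-O8 bond order of 0.33 at the transition state and a C3-Se4 bond order of 0.34. Further bonds of the ring show a C7-C3 bond order of 1.40, a C1-C7 bond order of 1.42 and an Se4-O8 bond order of 1.16. C1-O8 has covered 34% of the way to its product bond order, and C3-Se4 has covered 57% of the way to its product bond order. On average the two forming and breaking bonds stand at 45% of their change in bond order. C3-Se4 is further along than C1-O8 at the transition state, and the calculation reports a synchronicity of 0.75 at the transition state. By this measure, the guess that bond making and bond breaking would have come equally far does not hold. As to the look of the saddle point, the blind forecast that the transition state would be central holds: this is a central transition state.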